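Look at the drawn partners before anything else. The dipole `[CH2:6]=[N+:2](C)[N-:3]C(C)=O` is the same in both reactions: N2 carries a methyl group and the methylene end C6, while N3 carries an acetyl group and a formal negative charge. Only the alkene changes. In `[CH2:7]=[CH:8]C(=O)NC` the group on C8 is methylcarbamoyl, an amide joined through its carbonyl carbon. In `[CH2:7]=[CH:8]C1CC1` the group on C8 is cyclopropyl, a ring joined through one of its carbons. C7 is the bare methylene end in both alkenes. Two new bonds form, C6-C8 and N3-C7, so a ring closes, and C6-N2 and C8-C7 each drop to a single bond. The changed group therefore sits directly on an atom that gains a bond.

The forecaster reasoned that this dipole would attack as a moderately nucleophilic partner. It reasoned that an electron-withdrawing group conjugated with the double bond should speed the reaction by lowering the empty orbital of the alkene. The forecaster expected the amide carbonyl on C8 to do exactly this and, mistakenly, to polarize the alkene for attack by C6; that carbonyl in fact makes C7 the electrophilic carbon, open to attack by N3, the nucleophilic end of the dipole. The forecaster judged that the cyclopropyl group would be a weak donor and would leave the alkene a sluggish partner. The forecaster concluded that the methylcarbamoyl member would have the lower barrier, and it guessed a figure for the gap as well.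

Barriers are counted from the separated molecules; unless something else is named they are given in electronic energy, in the gas phase, at ωB97M-V/def2-TZVP//B3LYP-D3(BJ)/def2-SVP. Each member's transition state is the endo one; the exo paths are not compared here. The blind forecast that the methylcarbamoyl member would have the lower barrier holds: the barrier in electronic energy above the separated molecules at ωB97M-V/def2-TZVP//B3LYP-D3(BJ)/def2-SVP in the gas phase for the methylcarbamoyl member, 5.4 kcal/mol, is lower than that for the cyclopropyl member, 13.6 kcal/mol. Now the size of the gap. The blind forecast of 5.0 kcal/mol for the gap by which the methylcarbamoyl member would lie below the other, both barriers taken in electronic energy above the separated molecules at ωB97M-V/def2-TZVP//B3LYP-D3(BJ)/def2-SVP in the gas phase, came out 3.2 kcal/mol too small. In the calculation, the barrier in electronic energy above the separated molecules at ωB97M-V/def2-TZVP//B3LYP-D3(BJ)/def2-SVP in the gas phase of the methylcarbamoyl member lies 8.2 kcal/mol below that of the cyclopropyl member. Beside that, the barrier in electronic energy above the separated molecules at B3LYP-D3(BJ)/def2-SVP in the gas phase for the methylcarbamoyl member, -0.8 kcal/mol, is lower than that for the cyclopropyl member, 8.0 kcal/mol.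

Both steps end in a saturated ring that holds N2 and N3 side by side, `CNC(=O)[C@@H]1CN(C)N(C(C)=O)C1` and `CC(=O)N1C[C@H](C2CC2)CN1C`. At that end of the path, the reaction energy in electronic energy between the separate, relaxed molecules of the two sides at ωB97M-V/def2-TZVP//B3LYP-D3(BJ)/def2-SVP in the gas phase for the cyclopropyl member, -48.6 kcal/mol, and that for the methylcarbamoyl member, -48.7 kcal/mol, are about the same.

Now to the two transition states themselves, one atom at a time. By bond order is meant the Wiberg bond order in the IAO basis, by charge the IAO charge, at B3LYP-D3(BJ)/def2-SVP. The transition state is early in both members. Across the pair, the two members are about the same in the mean share of their change in bond order that the two forming bonds have made and the charge on C6, all at the transition state.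

The remaining comparisons concern the atoms of the alkene and N3. Start at C8, the atom that carries the changed group: the charge on C8 at the transition state of the methylcarbamoyl member, -0.26 e, is more negative than that at the transition state of the cyclopropyl member, -0.17 e. Move to the other new bond, N3-C7, and look at each of its ends. At N3, the charge on N3 at the transition state of the methylcarbamoyl member, -0.28 e, is more positive than that at the transition state of the cyclopropyl member, -0.31 e. At C7, the charge on C7 at the transition state of the methylcarbamoyl member, -0.20 e, is more positive than that at the transition state of the cyclopropyl member, -0.24 e. Then take both new bonds at once and ask how evenly they change. In the optimised structures, the synchronicity at the transition state of the cyclopropyl member, 0.92, is larger than that at the transition state of the methylcarbamoyl member, 0.85.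

Which of these charges goes along with the barrier in this pair?

In this pair the lower barrier in electronic energy above the separated molecules at ωB97M-V/def2-TZVP//B3LYP-D3(BJ)/def2-SVP in the gas phase goes with the less negative charge on C7 at the transition state.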